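`CCOC(=O)c1cc[c:8]([O:9][C:4](OC)=[S:7])cc1`

C8-S7 and C8-O9 are the two bonds at stake in `CCOC(=O)c1cc[c:8]([O:9][C:4](OC)=[S:7])cc1>>CCOC(=O)c1cc[c:8]([S:7][C:4](OC)=[O:9])cc1`. C8-S7 forms and C8-O9 breaks.

As drawn, from left to right, this step is a 1,3 shift of an aryl group from oxygen to sulfur in O-aryl thiono compounds.

What else changes in the drawing? O9 and S7 stay attached to C4 on both sides of the arrow. O9-C4 rises to a double bond and C4-S7 drops to a single bond. C4 keeps its methoxy group throughout. C8 is the ring carbon that stands opposite the carbon bearing the ethyl ester group, and that ester group stays untouched.

Does the ring pass from O9 to S7 in a single event, or is there a stopping point between them? The path runs in one stage.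

How long are the two reacting bonds at the top of that path? The optimised saddle point has 2.28 Å for C8-S7 and 1.83 Å for C8-O9 at the transition state. The yardsticks for these distances are C8-O9 at 1.39 Å at the reactant end of the path and C8-S7 at 1.78 Å at the product end of the path. This saddle point carries a single imaginary frequency of 580i cm-1, and of the stretching of the two forming and breaking bonds in the imaginary mode, C8-O9 makes up 74%.

How far has each bond travelled in electronic terms? Charges are IAO charges and bond orders are Wiberg bond orders in the IAO basis, at B3LYP-D3(BJ)/def2-SVP. The structure at the saddle point has a C8-S7 bond order of 0.54 at the transition state and a C8-O9 bond order of 0.45. Measured against the two ends of the path, C8-S7 has covered 53% of the way to its product bond order, and C8-O9 has covered 53% of the way to its product bond order. Where, then, does this point lie between reactant and product? This is a central transition state.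

What happens meanwhile to the pair of bonds around C4, which the drawing shows trading places? The calculation has an O9-C4 bond order of 1.39 at the transition state and a C4-S7 bond order of 1.29.

Which of the two heteroatoms takes up electrons on the way to the saddle point? Oxygen starts the comparison, with O9 with a charge of -0.31 e at the reactant end of the path set beside O9 with a charge of -0.39 e at the transition state. For sulfur the same comparison places S7 with a charge of -0.18 e at the reactant end of the path beside S7 with a charge of -0.04 e at the transition state.

That leaves the energy: how high is the climb to this structure, and where does the step end? The setting, unless another is named: electronic energy, ωB97M-V/def2-TZVP//B3LYP-D3(BJ)/def2-SVP, the gas phase, with a barrier measured from the reactant at its lowest located minimum. In the calculation, level after level on the same structures (the saddle point and the minima on both sides, from B3LYP-D3(BJ)/def2-SVP), the barrier in electronic energy above the reactant at its lowest located minimum in the gas phase reads 42.1 kcal/mol at B3LYP-D3(BJ)/def2-SVP, 41.0 kcal/mol at B3LYP/6-31G(d), 45.7 kcal/mol at M06-2X/def2-TZVP, 43.3 kcal/mol at ωB97X-D/6-311+G(d,p) and 43.4 kcal/mol at ωB97M-V/def2-TZVP.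

Does a continuum medium move this barrier? At B3LYP-D3(BJ)/def2-SVP, in electronic energy, the SMD (solvation model based on density) continuum model of acetonitrile in place of the gas phase moves the barrier, counted from the reactant at its lowest located minimum, by 0.3 kcal/mol: the two values count as about the same. The same question for the other medium gets a parallel reply: at B3LYP-D3(BJ)/def2-SVP, in electronic energy, the SMD (solvation model based on density) continuum model of toluene in place of the gas phase moves the barrier, counted from the reactant at its lowest located minimum, by 0.1 kcal/mol: the two values count as about the same.

Last comes the far side of the path, where the carbon-oxygen double bond of the product stands drawn. The step closes with a -14.3 kcal/mol reaction energy in electronic energy between the reactant and the product, each at its lowest located minimum at ωB97M-V/def2-TZVP//B3LYP-D3(BJ)/def2-SVP in the gas phase.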